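The question is what the step `O=Cc1cccc([C:5]#[N+:7][S-:9])c1.Cl[C:4]#[CH:1]>>O=Cc1cccc(-[c:5]2[n:7][s:9][cH:1][c:4]2Cl)c1` builds from its two molecules, atom by atom, and what that comes to. In `O=Cc1cccc([C:5]#[N+:7][S-:9])c1`, C5 carries a benzene ring with a formyl group meta to it, N7 bears the formal positive charge and S9 the formal negative charge. In `[CH:1]#[C:4]Cl`, C4 carries the chlorine and C1 carries the hydrogen. The step drawn here, read from left to right, is a 1,3-dipolar cycloaddition of a nitrile sulfide to an alkyne.

Two bonds form, each joining an end of one molecule to an end of the other. C5-C4 forms between the carbon bearing the benzene ring and the carbon bearing the chlorine. S9-C1 forms between the sulfur and the carbon bearing the hydrogen. No bond breaks. C5-N7 and C4-C1, each drawn triple on the reactant side, are ring bonds on the product side. The product `O=Cc1cccc(-[c:5]2[n:7][s:9][cH:1][c:4]2Cl)c1` is a single neutral molecule holding a five-membered ring of three carbons, one nitrogen and one sulfur. Of these, C5, N7 and S9 come from the nitrile sulfide, C4 and C1 from the alkyne. The formal charges on N7 and S9 are absent on the product side. The new ring places the chlorine and the benzene ring on neighbouring carbons, C4 and C5.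

The class is one in which two molecules become one; the two reaction energies told here are taken between the separate, relaxed molecules of the two sides, as the product side's energy less the reactant side's; geometries, harmonic frequencies and energies are all computed at B3LYP-D3(BJ)/def2-SVP in the gas phase; 298.15 K, every species an ideal gas at 1 atm. The electronic reaction energy of this step, -85.0 kcal/mol, becomes -68.6 kcal/mol in free energy: the correction amounts to +16.4 kcal/mol. The entropy term alone comes to +14.0 kcal/mol: the product is one molecule where two moved and turned freely, and that motion is now vibration; the remaining +2.4 kcal/mol of the correction comes from zero-point energy and thermal enthalpy. Whatever the class, over 22,021 computed steps in which two molecules become one, the largest with 28 non-hydrogen atoms, the correction has a median of +18.1 kcal/mol, and four in five lie between +16.1 kcal/mol and +19.7 kcal/mol; so a step of no known class is estimated by its electronic reaction energy plus 18.1 kcal/mol, with 2.0 kcal/mol as the margin. The margin is too narrow for some kinds of joining, though, whose correction is only about 15 kcal/mol. Within the class, over 396 counted steps, the correction has its median at +17.4 kcal/mol; +15.9 kcal/mol to +19.4 kcal/mol holds four of five; the step told here stands inside that range. With the class known, add 17.4 kcal/mol to a further step's electronic reaction energy to get the one in free energy, with a margin of 2.0 kcal/mol, as far as that range reaches from the median; the two margins come from how far the corrections scatter; the error of the level itself is in neither. For this step the count of molecules alone leads to -66.9 kcal/mol, the calculation to -68.6 kcal/mol: a gap of 1.7 kcal/mol, inside the count's margin of 2.0 kcal/mol. Worked with the class's median, -85.0 kcal/mol plus 17.4 kcal/mol comes to -67.6 kcal/mol, 1.0 kcal/mol from the computed -68.6 kcal/mol, inside the class's margin of 2.0 kcal/mol; on this step the class's rule is the closer of the two.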